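Take a good look at today's structures, class: `CC(C)(C)O[C@](Oc1ccccc1)([N@@H+:1]1[C@@H](c2ccc(Oc3cccc(F)c3)cc2)CC[C@H]1C(N)=O)[O-:3].c1cc[c:5](=[O:2])[nH:9]c1>>c1(ccccc1)O[C@@](OC(C)(C)C)([N:1]1[C@@H](CC[C@@H]1c1ccc(cc1)Oc1cc(ccc1)F)C(=O)N)[OH:3].[c:5]1([OH:2])[n:9]cccc1`. The forecaster thought that the separated charges on the left would be poorly supported, and it judged that this adduct should lie high in energy. The drawing shows a proton relay by way of 2-pyridone which converts a zwitterionic tetrahedral adduct into the neutral one.

What can you read off the drawing for yourself? On the left, N1 sits in a ring, carries H1 and bears a positive charge, while O3 bears a negative charge. N1 and O3 share one carbon, which also holds a tert-butoxy and a phenoxy group. In the pyridone, N9 carries H9 and C5 is double-bonded to O2. Between left and right, O3-H9 forms, H1-O2 forms, N1-H1 breaks and N9-H9 breaks. O2-C5 becomes a single bond, and neither product carries a formal charge.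

How high should the barrier be, then? The forecaster expected the collapse of the charges to release a great deal of energy even after paying for the less favoured tautomer on the right. It reasoned that two strong contacts would hold the molecules close in the reactant, so little movement of the heavy atoms should be needed. The barrier should then be the cost of tightening the ring and moving the protons.

And the two protons? The forecaster reasoned that the alkoxide at O3 was the strongest driving force, so H9 should have left its normal position on N9 at the saddle. H9 should sit roughly in the centre between N9 and O3, with a stretched N9-H9 bond. The other proton was expected to remain close to N1. The forecaster argued that O2 would become really basic only once N9 had lost its proton. It pictured H1-O2 at the saddle as a short contact, and it thought that this bond should be unfinished there.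

Now to the calculation. How high is the climb? The origin of the geometries and energies is a neural network potential, OrbMol v2. Counting starts at the minimum at the start of the path, in gas-phase electronic energy, unless noted; at the reactant end the molecules form a single complex. The climb comes out as a 7.9 kcal/mol barrier. The blind forecast of 3.0 kcal/mol for the barrier proved 4.9 kcal/mol too low. A single initial conformer underlies the barrier.

Next, the bonds to hydrogen. GFN2-xTB yielded the bond orders, of Wiberg's kind. Where is H1 relative to N1? The optimised structures have N1-H1 at 1.04 Å at the reactant end of the path and N1-H1 at 1.20 Å at the saddle. The same bond carries N1-H1 with a bond order of 0.56.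

And O3, the atom that gains H9? The new bond appears as O3-H9 at 1.05 Å at the saddle and O3-H9 at 1.00 Å at the product end of the path. On the bond-order scale you read O3-H9 with a bond order of 0.67 at the saddle point.

What of the carbonyl bond of the pyridone? You find O2-C5 with a bond order of 1.31.

Now turn to N9-H9. The computation gives N9-H9 with a bond order of 0.19. In length it shows N9-H9 of length 1.04 Å at the path's reactant end and N9-H9 at 1.53 Å at the saddle. The guess of 1.25 Å for N9-H9 ended up 0.28 Å too short.

One bond remains: H1-O2. Here you read H1-O2 with a bond order of 0.33. Its length appears as H1-O2 at 0.99 Å at the product end of the path and H1-O2 at 1.32 Å at the transition state. The forecast of 1.45 Å for H1-O2 turned out 0.13 Å too long. The potential was built to copy ωB97M-V in def2-TZVPD. A fit to DFT on steps of this kind lowered the energy of the saddle point by three tenths of a kcal/mol.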